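The bonds to make and break, read off `COc1cc([S@@+](C)[O-])ccc1-c1nc2c[c:3]([O-:6])c[nH]c-2n1.C[CH2:8][Br:1]>>COc1cc([S@@+](C)[O-])ccc1-c1nc2c[c:3]([O:6][CH2:8]C)c[nH]c-2n1.[Br-:1]`: O6-C8 forms, C8-Br1 breaks. In the substrate O6 is bonded to C3 and carries the formal negative charge; in the bromoethane C8 carries Br1. In the product O6 is bonded to both C3 and C8, and Br1 stands alone as bromide.

The change drawn is a halide displacement at carbon by an aryloxide.

What is open: how high is the barrier of this step? And when one saddle point can be quoted as several numbers, all correct, which number is meant by "the barrier", and how far apart do those numbers lie?

For the height I need a convention: the zero is the separated molecules, with gas-phase electronic energy, except where stated. Both geometries and energies rest on OrbMol v2, which is a neural network potential. On that convention the saddle point comes out with a 2.2 kcal/mol barrier, in electronic energy, above the separated molecules. The path was followed from a single starting conformer.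

Now the kind of energy. Note to self: the next kind on hand here is free energy, with low modes after Grimme. In that treatment each vibration's entropy lies between that of a harmonic oscillator and that of a free rotor, the softer vibrations nearer the rotor, while zero-point energy and enthalpy stay harmonic. For this step, free energy (298 K and 1 atm, Grimme's treatment of low modes) in place of electronic energy raises the barrier measured from the separate molecules by 12.9 kcal/mol. Written out, the saddle point has a 15.1 kcal/mol barrier, in free energy, above the separated molecules.

Next question: where does the count begin? Two partners give two candidate zeros: the isolated molecules, and the minimum in which the substrate and the bromoethane lie as one unit. From the complex of the two partners the electronic barrier is 10.2 kcal/mol higher than from the isolated molecules. Taken on that second zero, the saddle point has a 12.4 kcal/mol barrier, in electronic energy, above the two partners' complex. Same zero, free energy: the saddle point has a 13.5 kcal/mol barrier, in free energy, above the complex of both partners. The potential stands in for ωB97M-V in def2-TZVPD.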